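`CC(C)[C:6]1=[CH:1][CH2:7][C:2](=O)[O:4][C@H:5]1C`

C7-C2 breaks and C5-O4 breaks, and as drawn no new bond forms between atoms that were apart. In the same step, C7-C1 rises to a double bond, C6-C5 rises to a double bond, O4-C2 rises to a double bond, and C1-C6 drops to a single bond. The whole change is written `CC(C)[C:6]1=[CH:1][CH2:7][C:2](=O)[O:4][C@H:5]1C>>CC(C)/[C:6]([CH:1]=[CH2:7])=[CH:5]\C.O=[C:2]=[O:4]`.

The reactant, `CC(C)C1=CCC(=O)O[C@H]1C`, is a cyclic ester with a six-membered ring that holds one carbon-carbon double bond. Its labelled form is `CC(C)[C:6]1=[CH:1][CH2:7][C:2](=O)[O:4][C@H:5]1C`. Going round that ring, the carbonyl carbon C2 carries the exocyclic oxygen and is bonded to the ring oxygen O4. O4 is bonded to C5, a stereogenic carbon with one hydrogen and a methyl group. C5 is bonded to C6, which carries an isopropyl group. C6 is doubly bonded to C1, which carries one hydrogen, and C1 is bonded to the methylene carbon C7, which is in turn bonded to C2. Among the ring carbons, C5 and C6 are the two that bear carbon groups.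

Two molecules come out of the step. C2 and O4 leave with the exocyclic oxygen as carbon dioxide, `O=C=O`. The other four ring atoms make up the open-chain diene `C=C/C(=C/C)C(C)C`, labelled `CC(C)/[C:6]([CH:1]=[CH2:7])=[CH:5]\C`. Its chain runs from the methylene end at C7 through C1 and C6 to C5. The isopropyl group stays on C6, now an inner carbon of the diene. The methyl group stays on C5, which keeps its hydrogen and is stereogenic in the reactant alone. As drawn, the isopropyl group and the methyl group stand on the same side of the double bond between C6 and C5, and the vinyl unit made of C1 and C7 stands opposite the methyl group.

For this reaction's class there is a card, counted over 53 reactions that we computed ourselves; as drawn, each is a retro-hetero-Diels-Alder loss of carbon dioxide from a 3,6-dihydro-2-pyranone to a diene, and each has a path that joins its two ends; all of them are computed here along the path that forms the new stereogenic double bond in the (E) form, and start from a 3,6-dihydro-2-pyranone with groups at position 6 and on the double bond. The level is ωB97M-V/def2-TZVP//B3LYP-D3(BJ)/def2-SVP in the gas phase, the energies are electronic, and a barrier counts from the minimum at the reactant end of the path. The card's median barrier is 40.6 kcal/mol, and eight of ten of its barriers lie between 36.3 kcal/mol and 50.2 kcal/mol. With each member left out in turn, the median of the others misses its barrier by 4.9 kcal/mol on the mean and comes within two kcal/mol for 21% of them. This reaction's own estimate, made without it, is 40.5 kcal/mol. Calculated, the barrier is 43.0 kcal/mol. This barrier lies inside the span in which eight of ten of the card's barriers lie. At 2.5 kcal/mol too low, the estimate's miss is smaller than the card's mean error of 4.9 kcal/mol. At the saddle point, C7-C2 measures 1.69 Å to 1.81 Å in eight of ten of the card's reactions, 1.74 Å by the card's estimate and 1.75 Å in the calculation; C5-O4 measures 2.20 Å to 2.26 Å in eight of ten of the card's reactions, 2.24 Å by the card's estimate and 2.22 Å in the calculation. The saddle point is central, judged by how far the bond changes have come.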